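A: Read the groups off `N#Cc1cccc(/[N:6]=[CH:8]/[C:4]2=[C:5]([CH3:7])CCC2)c1>>N#Cc1cccc([NH:6]/[CH:8]=[C:4]2/CCC[C:5]2=[CH2:7])c1`. Methyl carbon C7 sits on C5, C5 is double-bonded to C4, and C4 carries the imine carbon C8. N6 bears an aryl ring. That aryl ring carries its cyano group meta to the nitrogen. The other ring holds five carbons.

B: What does H7 do?

A: As drawn, from left to right, this step is a [1,5] sigmatropic shift of hydrogen from a methyl group, cis to the imine carbon and facing the lone pair of nitrogen, to the nitrogen of a 1-azadiene, giving a dienamine.

B: Which bonds change?

A: H7-N6 forms and H7-C7 breaks. C8-N6 drops to a single bond, and C5-C4 drops to a single bond. C7-C5 rises to a double bond, and C4-C8 rises to a double bond.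

B: What would one expect of the barrier from the structures alone?

A: The forecaster reasoned that the shift would demand a strongly bent arrangement. It expected a partly broken carbon-hydrogen bond at the saddle point and an intrinsically slow shift. It reasoned that nitrogen at the receiving end should lower the cost somewhat. It thought the strong, polar bond from nitrogen to hydrogen would help. The allylic methyl hydrogens should help the leaving side too. The remote cyano group should have only a small effect on the barrier.

B: And the energy of the product?

A: The forecaster thought an imine going to an enamine would cost energy. It expected the exocyclic methylene to add to that cost. Extended conjugation should offset part of it. The forecaster concluded that the step should be endothermic.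

B: What does the calculation say?

A: The convention comes first: the level is ωB97M-V/def2-TZVP//B3LYP-D3(BJ)/def2-SVP in the gas phase, the energies are given in electronic energy and a barrier is counted from the reactant at its lowest located minimum, unless something else is named. The calculation gives a 33.0 kcal/mol barrier above the reactant at its lowest located minimum, in electronic energy at ωB97M-V/def2-TZVP//B3LYP-D3(BJ)/def2-SVP in the gas phase. The blind forecast of 35.0 kcal/mol for the barrier in electronic energy above the reactant at its lowest located minimum at ωB97M-V/def2-TZVP//B3LYP-D3(BJ)/def2-SVP in the gas phase turned out 2.0 kcal/mol too high, which counts as a hit.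

B: What is zero-point energy?

A: Zero-point energy is the vibrational energy that a molecule keeps even in its lowest state. With that term the step has a 30.2 kcal/mol barrier above the reactant at its lowest located minimum, in electronic energy with zero-point energy at ωB97M-V/def2-TZVP//B3LYP-D3(BJ)/def2-SVP in the gas phase.

B: Enthalpy?

A: Enthalpy brings a 29.5 kcal/mol barrier above the reactant at its lowest located minimum, in enthalpy at ωB97M-V/def2-TZVP//B3LYP-D3(BJ)/def2-SVP in the gas phase.

B: Free energy?

A: That kind of energy yields a 31.3 kcal/mol barrier above the reactant at its lowest located minimum, in free energy (harmonic, 1 atm) at ωB97M-V/def2-TZVP//B3LYP-D3(BJ)/def2-SVP in the gas phase.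

B: And the low modes?

A: The low-mode treatment yields a 31.1 kcal/mol barrier above the reactant at its lowest located minimum, in free energy (low modes after Grimme, 1 atm) at ωB97M-V/def2-TZVP//B3LYP-D3(BJ)/def2-SVP in the gas phase.

B: The standard state?

A: The second standard state gives a 31.3 kcal/mol barrier above the reactant at its lowest located minimum, in free energy (harmonic, 1 M) at ωB97M-V/def2-TZVP//B3LYP-D3(BJ)/def2-SVP in the gas phase. With the low-mode treatment as well, the step has a 31.1 kcal/mol barrier above the reactant at its lowest located minimum, in free energy (low modes after Grimme, 1 M) at ωB97M-V/def2-TZVP//B3LYP-D3(BJ)/def2-SVP in the gas phase.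

B: From where do all these count?

A: Each of them starts from the zero named at the outset. A second starting point gives a 30.0 kcal/mol barrier above the minimum at the reactant end of the path, in electronic energy at ωB97M-V/def2-TZVP//B3LYP-D3(BJ)/def2-SVP in the gas phase.

B: Where does the step lead?

A: The step shows a reaction energy that comes to 6.9 kcal/mol between the reactant and the product, each at its lowest located minimum, in electronic energy at ωB97M-V/def2-TZVP//B3LYP-D3(BJ)/def2-SVP in the gas phase. The blind forecast of 7.0 kcal/mol for the reaction energy in electronic energy between the reactant and the product, each at its lowest located minimum at ωB97M-V/def2-TZVP//B3LYP-D3(BJ)/def2-SVP in the gas phase turned out 0.1 kcal/mol too high, which counts as a hit. The path gives a reaction energy that comes to 4.1 kcal/mol between the minima at the two ends of the path, in electronic energy at ωB97M-V/def2-TZVP//B3LYP-D3(BJ)/def2-SVP in the gas phase. The path also shows a reaction energy that comes to 2.5 kcal/mol between the minima at the two ends of the path, in electronic energy at B3LYP-D3(BJ)/def2-SVP in the gas phase.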